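What must one transition state hold together in the step drawn below, and at what cost? The step reads `O(Cc1ccccc1)C(=O)N[C@H](C(N[C@H]1CO[CH2:1][C@@H:9]1[O:3][C:4](C)=[O:6])=O)CC(C)C>>[C:4](C)([OH:6])=[O:3].CC(C)C[C@@H](C(=O)N[C@H]1CO[CH:1]=[CH:9]1)NC(OCc1ccccc1)=O`. This is a loss of acetic acid from an acetate.

The reactant carries a five-membered ring with one oxygen atom in it. Within that ring, C9 bears the acetate through O3, C1 is bonded to the ring oxygen and bears H1, and the other ring neighbour of C9 carries the nitrogen of an amide. On the acetate, O6 is the doubly bonded oxygen, and O3 is the oxygen that joins C4 to C9. Three bonds are drawn as made or lost: O6-H1 forms, while O3-C9 and C1-H1 break. In the drawn products, C9-C1 becomes a double bond, C4-O6 falls to a single bond and C4-O3 turns into a double bond. H1 and O3 therefore sit on neighbouring ring carbons in the reactant, and O6 is two bonds from O3 through C4.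

This leaves several questions for the saddle point. How long are the three bonds there? Does H1 stand nearer to C1 or to O6? How far is O3 from C9? Do the bonds around C4 resemble those of the reactant, those of the product, or neither?

The two bonds that break appear as O3-C9 at 1.44 Å at the path's start and C1-H1 at 1.09 Å at the path's start. The bond that forms appears as O6-H1 at 0.98 Å at the end of the path. Between these pictures stands a structure with lengths of 1.33 Å for O6-H1 and 2.02 Å for O3-C9 and 1.31 Å for C1-H1 at the saddle point.

Lengths are one measure; bond orders offer another. For this comparison, bond orders are Wiberg's, computed with GFN2-xTB. The structure carries a bond order of 0.35 for O6-H1 at the saddle point, a bond order of 0.30 for O3-C9 and a bond order of 0.45 for C1-H1. Around C4, the structure has a bond order of 1.42 for C4-O6 and a bond order of 1.48 for C4-O3. In the ring, the same structure has a bond order of 1.37 for C9-C1.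

What remains is the cost of this structure. For the energies, the scale is gas-phase electronic energy, from the minimum on the reactant side. A neural network potential named OrbMol v2 gave coordinates and energies. The potential was trained to match ωB97M-V with def2-TZVPD. A small network taught on like steps at the potential's target DFT level adjusted the electronic energies and left the geometries unchanged. The calculation gives this step a barrier that comes to 55.1 kcal/mol. How do the two sides of the step compare? The computed step has a reaction energy of 8.1 kcal/mol from one end of the path to the other, where the products lie together as one complex. The barrier belongs to a single starting conformer. The electronic energies contain no zero-point energy, while a hydrogen moves in this step.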